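The forecaster in this case could see the structures at the two ends of the step, the bonds that change, the level and the medium, and it could see no number from the calculation: no energy, no length, no bond order and no charge.

The step is drawn as `CC[C:5](=[O:2])/[CH:8]=[C:1](/C)[O:6][C:9](=O)c1ccoc1>>CC/[C:5]([O:2][C:9](=O)c1ccoc1)=[CH:8]/[C:1](C)=[O:6]`. The step drawn here, read from left to right, is a 1,5-shift of an acyl group between the two oxygens of an enol ester of a 1,3-dicarbonyl compound.

Read from the left, the acyl carbon C9 carries a furan ring and a carbonyl oxygen, and it is bonded to O6. O6 sits on C1, which also bears a methyl group. C1 is double-bonded to C8, C8 is joined to C5, and C5 bears an ethyl group and the ketone oxygen O2. On the right, C9 sits on O2, C5 is double-bonded to C8, and C1 is a ketone carbon with O6 as its oxygen, still bearing the methyl group. The new bond is O2-C9 and the bond that is lost is O6-C9. In the drawing, C5-C8 and C1-O6 each rise to a double bond, while O2-C5 and C8-C1 each drop to a single bond. The acyl group thus moves from one oxygen to the other, and the furan ring stays as drawn on both sides.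

The forecaster reasoned that an ethyl ketone with a methyl enol ester on one side and a methyl ketone with an ethyl enol ester on the other should lie very close in energy. The forecaster concluded that the transition state should be central, with two partial carbon-oxygen bonds of nearly equal length. The forecaster expected O2-C9 to be marginally longer than O6-C9 since it judged the ethyl-bearing side to be slightly more substituted. It pictured C9 as a bridging centre between both oxygens. The forecaster judged that the furan ring conjugated with the carbonyl group should stabilise that centre somewhat. It judged that O2 should be a reasonable nucleophile. The forecaster concluded that these two features should keep the barrier from being high.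

The geometry comes first in the calculation, and the two ends of the path supply the reference lengths, with O6-C9 measuring 1.38 Å at the reactant end of the path and O2-C9 measuring 1.38 Å at the product end of the path. The optimised saddle point has O2-C9 measuring 1.74 Å at the transition state. The forecast of 1.97 Å for O2-C9 came out 0.23 Å too long. On the other side of C9, the same structure has O6-C9 measuring 1.73 Å. The forecast of 1.93 Å for O6-C9 came out 0.20 Å too long. Set side by side, O2-C9 at the transition state, 1.74 Å, and O6-C9, 1.73 Å, are about the same.

Lengths alone leave open how far each bond has come, and the electronic description takes up that question. Bond orders are Wiberg bond orders in the IAO basis and charges are IAO charges, at B3LYP-D3(BJ)/def2-SVP. The saddle point carries a bond order of 0.48 for O2-C9 at the transition state and a bond order of 0.48 for O6-C9. O2-C9 stands at 49% of its change in bond order, and O6-C9 stands at 51% of its change in bond order. On average the two forming and breaking bonds stand at 50% of their change in bond order. The blind forecast that the transition state would be central holds: the saddle point is central. The same structure has a synchronicity of 0.98 at the transition state. O6-C9 and O2-C9 are about equally far along at the transition state, and along the path O6-C9 and O2-C9 change together. The path has a single stage.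

The bonds of the carbon chain and those to the two oxygens belong to the same structure. Along the chain, the saddle point shows a bond order of 1.36 for C5-C8 at the transition state and a bond order of 1.35 for C8-C1. At the oxygen ends of that chain it shows a bond order of 1.39 for C1-O6 and a bond order of 1.39 for O2-C5.

Charges are best read at one atom at a time, from the reactant end to the saddle point. The calculation places -0.43 e on O2 at the reactant end of the path and -0.39 e on O2 at the transition state. Next to these stand -0.33 e on O6 at the reactant end of the path and -0.38 e on O6 at the transition state. The acyl carbon completes the set with 0.53 e on C9 at the reactant end of the path and 0.54 e on C9 at the transition state.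

The energetic side of the step remains. The level is ωB97M-V/def2-TZVP//B3LYP-D3(BJ)/def2-SVP in the gas phase and the energies are given in electronic energy, unless something else is named; a barrier is counted from the minimum at the reactant end of the path. For the step as a whole, the calculation arrives at a 0.4 kcal/mol reaction energy in electronic energy between the minima at the two ends of the path at ωB97M-V/def2-TZVP//B3LYP-D3(BJ)/def2-SVP in the gas phase.

The next question is how the surroundings bear on the barrier. Going from the gas phase to the SMD (solvation model based on density) continuum model of acetonitrile at B3LYP-D3(BJ)/def2-SVP, in electronic energy, moves the barrier, counted from the reactant at its lowest located minimum, by 0.1 kcal/mol, which counts as about the same. Going from the gas phase to the SMD (solvation model based on density) continuum model of toluene at B3LYP-D3(BJ)/def2-SVP, in electronic energy, moves the barrier, counted from the reactant at its lowest located minimum, by 0.0 kcal/mol, which counts as about the same.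

How high is the barrier itself, across the functionals? In the calculation, with the saddle point and the minima on both sides kept as optimised at B3LYP-D3(BJ)/def2-SVP, the barrier in electronic energy above the minimum at the reactant end of the path in the gas phase comes to 16.4 kcal/mol at B3LYP-D3(BJ)/def2-SVP, 20.2 kcal/mol at M06-2X/6-311+G(d,p), 20.3 kcal/mol at M06-2X/6-31G(d), 18.3 kcal/mol at ωB97X-D/6-311+G(d,p) and 17.9 kcal/mol at ωB97M-V/def2-TZVP. The blind forecast of 28.0 kcal/mol for the barrier in electronic energy above the minimum at the reactant end of the path at ωB97M-V/def2-TZVP//B3LYP-D3(BJ)/def2-SVP in the gas phase came out 10.1 kcal/mol too high.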